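On the left of `O=C(C(F)(F)F)[C:9]#[N+:5][S-:4].Fc1cccc([CH:7]=[O:1])c1>>O=C(C(F)(F)F)[C:9]1=[N:5][S:4][O:1][C@H:7]1c1cccc(F)c1`, C9 carries a carbonyl group that bears a trifluoromethyl group, and a triple bond joins C9 to N5, which has a formal plus charge. S4, next to N5, has a formal minus charge. In the other molecule, C7 is the aldehyde carbon: it holds one hydrogen and a benzene ring with a fluorine in the meta position, and a double bond joins it to O1.

What changes from left to right? C9-C7 forms and S4-O1 forms, so each end of the chain of C9, N5 and S4 finds one end of the carbonyl group. C7-O1 drops to a single bond, and C9-N5 is drawn triple on the left and double on the right. The product holds a five-membered ring. As drawn, from left to right, this step is a 1,3-dipolar cycloaddition of a nitrile sulfide to a carbonyl group. This way round is one of two ways in which these two partners could add; calculation alone does not settle which way such partners take in an experiment.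

How high does the path climb on its way to the saddle point? Unless something else is named, barriers are counted from the separated molecules and given in electronic energy, in the gas phase, at ωB97M-V/def2-TZVP//B3LYP-D3(BJ)/def2-SVP. For this pair of molecules, the calculation arrives at a barrier of 13.1 kcal/mol at ωB97M-V/def2-TZVP//B3LYP-D3(BJ)/def2-SVP in the gas phase, in electronic energy, above the separated molecules.

Does that number stay put when the same structures are taken through other levels of theory? On the geometries optimised at B3LYP-D3(BJ)/def2-SVP, the saddle point's and those of the minima on both sides, the barrier in electronic energy above the separated molecules in the gas phase comes to 10.2 kcal/mol at B3LYP-D3(BJ)/def2-SVP, 10.2 kcal/mol at B3LYP-D3(BJ)/6-31G(d), 12.6 kcal/mol at B3LYP-D3(BJ)/def2-TZVP, 14.4 kcal/mol at M06-2X/6-311+G(d,p) and 13.1 kcal/mol at ωB97M-V/def2-TZVP.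

How far does each of these values stand from the one at the level that supplied the geometries? Three comparisons settle this, taken one at a time. The first concerns a change of basis set: set against B3LYP-D3(BJ)/def2-SVP, B3LYP-D3(BJ)/6-31G(d)//B3LYP-D3(BJ)/def2-SVP moves the barrier, counted from the separated molecules, by 0.0 kcal/mol: the two values count as about the same; both barriers are in electronic energy in the gas phase. The second concerns another basis set: set against B3LYP-D3(BJ)/def2-SVP, B3LYP-D3(BJ)/def2-TZVP//B3LYP-D3(BJ)/def2-SVP raises the barrier, counted from the separated molecules, by 2.4 kcal/mol; both barriers are in electronic energy in the gas phase. The third changes the functional as well: set against B3LYP-D3(BJ)/def2-SVP, M06-2X/6-311+G(d,p)//B3LYP-D3(BJ)/def2-SVP raises the barrier, counted from the separated molecules, by 4.2 kcal/mol; both barriers are in electronic energy in the gas phase.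

What does a surrounding solvent do to the same saddle point? Two solvents enter here, each through two continuum models. At B3LYP-D3(BJ)/def2-SVP, in electronic energy, a conductor-like polarizable continuum model of toluene in place of the gas phase raises the barrier, counted from the separated molecules, by 1.1 kcal/mol. With the second model of that solvent, at B3LYP-D3(BJ)/def2-SVP, in electronic energy, the SMD (solvation model based on density) continuum model of toluene in place of the gas phase raises the barrier, counted from the separated molecules, by 2.3 kcal/mol. At B3LYP-D3(BJ)/def2-SVP, in electronic energy, a conductor-like polarizable continuum model of acetonitrile in place of the gas phase raises the barrier, counted from the separated molecules, by 2.1 kcal/mol. With the second model of this other solvent, at B3LYP-D3(BJ)/def2-SVP, in electronic energy, the SMD (solvation model based on density) continuum model of acetonitrile in place of the gas phase raises the barrier, counted from the separated molecules, by 2.8 kcal/mol.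

Where does the step lead once the ring has closed? The path ends with a -8.3 kcal/mol reaction energy at B3LYP-D3(BJ)/def2-SVP in the gas phase, in electronic energy, between the minima at the two ends of the path. The calculation also reaches a -25.4 kcal/mol reaction energy at ωB97M-V/def2-TZVP//B3LYP-D3(BJ)/def2-SVP in the gas phase, in electronic energy, between the minima at the two ends of the path.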